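The reaction as drawn is `C[Si](C)(C)[N:4]=[N+:9]=[N-:6].CC[C:5]#[CH:7]>>CC[c:5]1[n:4]([Si](C)(C)C)[n:9][n:6][cH:7]1`. As drawn, from left to right, this step is a 1,3-dipolar cycloaddition of an azide to an alkyne. In `C[Si](C)(C)[N:4]=[N+:9]=[N-:6]` a trimethylsilyl group stands on N4: one silicon atom bearing three methyl groups, bonded directly to the reacting nitrogen. The azide chain runs from N4 through N9 to N6, with N4-N9 and N9-N6 drawn as double bonds. N9, the central atom, carries the formal positive charge, N6, the end atom, carries the formal negative charge, and N4 carries no formal charge. N6 bears no substituent. In `[CH:7]#[C:5]CC` the triple bond joins C5 and C7. C5 is the inner alkyne carbon and bears an ethyl group, attached through its methylene end, while C7 is the end of the chain and bears one hydrogen atom. Neither molecule has a multiple bond outside these reacting units. Between the two molecules, two bonds form: N4-C5 joins the silicon-bearing nitrogen to the ethyl-bearing carbon, and N6-C7 joins the unsubstituted end nitrogen to the hydrogen-bearing carbon. In the calculation, the reacting atoms N4, N9, N6, C7 and C5 form a ring of five atoms at the saddle point. The computed bond orders of N4-N9, N9-N6 and C5-C7 go down in this step. The product `CC[c:5]1[cH:7][n:6][n:9][n:4]1[Si](C)(C)C` is a five-membered ring of three nitrogen atoms and two carbon atoms, with the trimethylsilyl group on N4, the ethyl group on C5 and the hydrogen atom on C7, and it is drawn with no formal charges. Counted from the separated molecules; in this class two molecules meet at the saddle point; all at B3LYP-D3(BJ)/def2-SVP, geometries and harmonic frequencies too, as ideal gases at 298.15 K and 1 atm each. From electronic to Gibbs free energy a barrier adds three changes: zero-point energy, thermal enthalpy, and entropy times minus the temperature. In electronic energy 17.3 kcal/mol, in free energy 30.2 kcal/mol: this reaction's correction comes to +12.9 kcal/mol. Two molecules become one unit at the saddle point, so free motion turns into vibration: the entropy term alone comes to +12.7 kcal/mol. 132 reactions of the class are counted: their median correction is +12.4 kcal/mol, and four of five run from +11.5 kcal/mol to +14.1 kcal/mol; here it lies inside that range. A margin of 1.7 kcal/mol around the electronic barrier plus 12.4 kcal/mol took in at least four in five of these reactions: keep it for a further reaction. Here: 29.7 kcal/mol by the sum, 30.2 kcal/mol by the calculation: 0.5 kcal/mol apart, inside the margin.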